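The bonds to be made and broken are named by the drawing `C[C@@H]1[N:8]=[CH:1][O:4][CH2:7]1>>C[C@@H]1[N:8]([CH:1]=[O:4])[CH2:7]1`: C7-N8 forms and C7-O4 breaks. A carbon-nitrogen bond forms, a carbon-oxygen bond breaks, a carbon-oxygen single bond becomes a double bond and a carbon-nitrogen double bond becomes a single bond: this step and the other members of its class, steps that start from one molecule, taken from two public data sets and computed anew, share this pattern of bonds. In the steps of one class the same bonds change and the same ones share an atom; the members have at most 9 non-hydrogen atoms. The reactant is a five-membered ring that runs through N8, C1, O4, C7 and a carbon bearing a methyl group and one hydrogen, and that carbon is bonded to N8 as well. C1 bears one hydrogen and stands between the two heteroatoms, with a double bond to N8 and a single bond to O4. O4 has C1 and C7 as its two neighbours and carries no substituent. C7 is a methylene carbon: it bears two hydrogens, and its fourth bond is to the methyl-bearing carbon. N8 carries no hydrogen. At the saddle point, C1, O4, C7 and N8 form a ring of four atoms. The bond C1-N8 drops to a single bond, and O4-C1 rises to a double bond. New in the product is a three-membered ring, an aziridine, of N8, C7 and the methyl-bearing carbon. N8 now bears a formyl group as its third substituent, made of C1, its hydrogen and O4, and O4 is bonded to C1 alone. Both barriers count from the minimum at the reactant end of the path, at B3LYP-D3(BJ)/def2-SVP in the gas phase, with geometries and harmonic frequencies of that level; in this class one molecule passes through the saddle point. The energy that vibrations keep at absolute zero, the zero-point energy, differs between starting point and saddle point: that difference is added to the electronic barrier. In electronic energy the barrier is 56.7 kcal/mol, with zero-point energy 53.6 kcal/mol: this step's correction comes to -3.1 kcal/mol. -2.1 kcal/mol is the median correction over 46 of the class's steps, and -3.1 kcal/mol to -1.1 kcal/mol holds four in five of them; the step told here lies at the lower end of that range. To estimate a further step of this class, take 2.1 kcal/mol off its electronic barrier and expect to be within 1.0 kcal/mol, as for at least four in five counted steps. Checked on this step itself: 54.6 kcal/mol from the rule, 53.6 kcal/mol from the calculation, a distance of 1.0 kcal/mol, inside the margin.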